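`C1C[C:7]([CH:8]=[CH2:3])=[CH:4]C1.O=C[CH:9]=[CH2:2]`

Two bonds have to be made here, C3-C2 and C4-C9, and before any number is quoted it pays to see what else has to give way. The diene `C=CC1=CCCC1` carries a vinyl group on a five-membered ring; with labels it is `C1C[C:7]([CH:8]=[CH2:3])=[CH:4]C1`. Its partner is `O=C[CH:9]=[CH2:2]`, an alkene with an aldehyde group on C9. As drawn, C3-C8 drops to a single bond, C7-C4 drops to a single bond, C2-C9 drops to a single bond, and C8-C7 rises to a double bond. The product `O=C[C@@H]1CCC=C2CCC[C@@H]21` thus holds a new six-membered ring joined to the old five-membered one. At the saddle point the reacting atoms form a ring of six atoms, the diene is s-cis, and the approach is endo.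

How high is the barrier? A sceptic asks back: in which kind of energy, counted from where, by which method, in which medium? A convention has to be fixed before anything is quoted: unless something else is named, an energy here is an electronic energy at ωB97M-V/def2-TZVP on geometries from B3LYP-D3(BJ)/def2-SVP in the gas phase, and a barrier is counted from the separated molecules. Under that convention the saddle point stands at a barrier in electronic energy above the separated molecules at ωB97M-V/def2-TZVP//B3LYP-D3(BJ)/def2-SVP in the gas phase that comes to 14.7 kcal/mol.

What do other methods make of the very same geometries? Side by side, keeping the structures of the saddle point and of the minima on both sides as B3LYP-D3(BJ)/def2-SVP gave them, the barrier in electronic energy above the separated molecules in the gas phase is 6.9 kcal/mol at B3LYP-D3(BJ)/def2-SVP, 6.8 kcal/mol at B3LYP-D3(BJ)/6-31G(d), 13.5 kcal/mol at M06-2X/def2-TZVP, 14.9 kcal/mol at ωB97X-D/def2-TZVP and 14.7 kcal/mol at ωB97M-V/def2-TZVP.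

How does each of them stand against the method that supplied the geometries? The change of basis set comes before the others: set against B3LYP-D3(BJ)/def2-SVP, B3LYP-D3(BJ)/6-31G(d)//B3LYP-D3(BJ)/def2-SVP moves the barrier, counted from the separated molecules, by 0.1 kcal/mol, which counts as about the same, both in electronic energy in the gas phase. Next, a different functional: set against B3LYP-D3(BJ)/def2-SVP, M06-2X/def2-TZVP//B3LYP-D3(BJ)/def2-SVP raises the barrier, counted from the separated molecules, by 6.6 kcal/mol, both in electronic energy in the gas phase. For the third one, set against B3LYP-D3(BJ)/def2-SVP, ωB97X-D/def2-TZVP//B3LYP-D3(BJ)/def2-SVP raises the barrier, counted from the separated molecules, by 8.0 kcal/mol, both in electronic energy in the gas phase.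

The last thing to ask about is the medium. What does a continuum around the molecules do to the barrier? For toluene in the one model, going from the gas phase to a conductor-like polarizable continuum model of toluene at B3LYP-D3(BJ)/def2-SVP, in electronic energy, moves the barrier, counted from the separated molecules, by 0.1 kcal/mol, which counts as about the same. In the other model of the same solvent, going from the gas phase to the SMD (solvation model based on density) continuum model of toluene at B3LYP-D3(BJ)/def2-SVP, in electronic energy, moves the barrier, counted from the separated molecules, by 0.6 kcal/mol, which counts as about the same. Does acetonitrile answer differently? Here going from the gas phase to a conductor-like polarizable continuum model of acetonitrile at B3LYP-D3(BJ)/def2-SVP, in electronic energy, moves the barrier, counted from the separated molecules, by 0.0 kcal/mol, which counts as about the same. Finally, going from the gas phase to the SMD (solvation model based on density) continuum model of acetonitrile at B3LYP-D3(BJ)/def2-SVP, in electronic energy, moves the barrier, counted from the separated molecules, by 0.2 kcal/mol, which counts as about the same.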